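A: The forecaster had the drawn structures, the bonds that change, the level, the medium and the question put to it; it had no number of the calculation. The reaction as drawn is `C[C:7](=O)[CH2:3][C@H:9](N)[C:8](C)=O>>C[C:7](=O)[C@H:9](N)[CH2:3][C:8](C)=O`.

B: What moves?

A: Two acetyl groups trade places across the backbone that joins C3 and C9. The acetyl carbon C7 leaves C3 and attaches to C9, and the acetyl carbon C8 leaves C9 and attaches to C3. So C3-C7 and C9-C8 break, while C9-C7 and C3-C8 form. The amino group stays on C9, and the reacting atoms make up a ring of four atoms at the transition state.

B: What did the forecaster make of that?

A: The forecaster reasoned that reactant and product were one compound with the two carbonyl carbons swapped, so the transition state would have to be central. It pictured C3, C9, C7 and C8 as a near-rectangle with each carbonyl carbon bridging the backbone through partial bonds.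

B: And the height of the barrier?

A: The forecaster argued that two electron pairs passing each other in a cycle of four atoms would lack a stabilising phase relationship. It thought the acetyl groups and the amino group would help somewhat, but that two bridging events at once would outweigh that help.

B: The lengths of the new bonds?

A: The forecaster mistakenly held that by symmetry the two forming bonds should be equal; no symmetry relates them, as one forms at the amino-bearing C9 and the other at the methylene carbon C3. The forecaster expected each to lie midway between a full carbon-carbon bond and a nonbonded contact.

B: Now the calculation. What sort of point does it locate?

A: The saddle point has a single imaginary frequency of 918i cm-1.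

B: How high does it stand?

A: Barriers are counted from the minimum at the reactant end of the path; unless something else is named they are given in electronic energy, in the gas phase, at ωB97M-V/def2-TZVP//B3LYP-D3(BJ)/def2-SVP. For the climb, the calculation gives a barrier of 95.6 kcal/mol in electronic energy above the minimum at the reactant end of the path at ωB97M-V/def2-TZVP//B3LYP-D3(BJ)/def2-SVP in the gas phase. The blind forecast of 62.0 kcal/mol for the barrier in electronic energy above the minimum at the reactant end of the path at ωB97M-V/def2-TZVP//B3LYP-D3(BJ)/def2-SVP in the gas phase came out 33.6 kcal/mol too low.

B: And the two ends of the path, set against each other?

A: Between them stands a reaction energy of -1.2 kcal/mol in electronic energy between the minima at the two ends of the path at ωB97M-V/def2-TZVP//B3LYP-D3(BJ)/def2-SVP in the gas phase.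

B: Take the new bonds one at a time.

A: The path ends with C9-C7 measuring 1.54 Å at the product end of the path and passes through C9-C7 measuring 1.85 Å at the transition state. The forecast of 2.15 Å for C9-C7 came out 0.30 Å too long. The partner bond has C3-C8 measuring 1.52 Å at the product end of the path and C3-C8 measuring 1.60 Å at the transition state. The forecast of 2.15 Å for C3-C8 came out 0.55 Å too long.

B: What of the two bonds that break?

A: Those two start out as C9-C8 measuring 1.53 Å at the reactant end of the path and C3-C7 measuring 1.52 Å. In the optimised structure, C3-C7 at the transition state, 1.77 Å, is longer than C9-C8, 1.71 Å.

B: Which motions make up the imaginary mode?

A: C9-C7 makes up 34% of the stretching of the four forming and breaking bonds in the imaginary mode, and C9-C8 makes up 31% of the stretching of the four forming and breaking bonds in the imaginary mode. Of the remaining two, C3-C7 makes up 20% of the stretching of the four forming and breaking bonds in the imaginary mode, and C3-C8 makes up 15% of the stretching of the four forming and breaking bonds in the imaginary mode.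

B: Now the look of the transition state. What are the terms for that?

A: Bond orders are Wiberg bond orders in the IAO basis and charges are IAO charges, at B3LYP-D3(BJ)/def2-SVP. For the new bonds, the bond order of C9-C7 at the transition state, 0.46, is smaller than that of C3-C8, 0.76. For the breaking pair, the bond order of C9-C8 at the transition state, 0.59, and that of C3-C7, 0.56, are about the same.

B: And how far has each bond come?

A: C9-C7 stands at 49% of its change in bond order at the transition state, and C3-C8 stands at 76% of its change in bond order. On the breaking side, C9-C8 stands at 37% of its change in bond order, and C3-C7 stands at 43% of its change in bond order. Along the path C3-C8 changes before C9-C7, and the path has a single stage.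

B: And over all four?

A: On average the four forming and breaking bonds stand at 51% of their change in bond order at the transition state. The blind forecast that the transition state would be central holds: the transition state is central.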